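In this single step the forecaster had the drawn structures, the list of changing bonds, the level and the medium before it. It had no energy, no length and no bond order of the calculation. The reaction as drawn is `C=[CH:7][O:9][CH2:3][N:6](C)C>>[O:9]=[CH2:3].C=[CH:7][N:6](C)C`. On the left, O9 links the vinyl carbon C7 to the methylene carbon C3, and C3 carries the dimethylamino nitrogen N6. On the right, N6 sits on C7, while C3 and O9 make up formaldehyde. The bond N6-C7 forms, C7-O9 and C3-N6 break, and C3-O9 rises to a double bond. The reacting atoms N6, C3, O9 and C7 form a ring of four atoms at the transition state.

The forecaster reasoned that the electrons would move around this small cycle in a fragmentation of a forbidden kind. It expected a barrier above anything an allowed shift would show. The forecaster thought that the substituents should soften this: N6 could push its lone pair toward C3 (probably a mistake, since that push would strengthen the C3-N6 bond that has to break), and O9 could take on alkoxide character as it left C7. The forecaster argued that charge separation would find poor stabilisation in this medium, and it concluded that the softening would remain partial. The forecaster reasoned that one carbon-nitrogen bond would be exchanged for another and that the new carbonyl and the enamine conjugation would bring a mild gain. Such a balance should place the transition state centrally. The forecaster pictured C7-O9 and N6-C7 as partly broken and partly made at comparable distances, with the forming bond slightly shorter than the breaking one.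

The account of the calculation begins with the saddle point on this path. Every energy that comes next stands on one convention: unless something else is named, an energy here is an electronic energy at ωB97M-V/def2-TZVP on geometries from B3LYP-D3(BJ)/def2-SVP in the gas phase, and a barrier is counted from the minimum at the reactant end of the path. The saddle point has a single imaginary frequency of 565i cm-1, and the path has a single stage. For the height of that saddle, the calculation arrives at a barrier in electronic energy above the minimum at the reactant end of the path at ωB97M-V/def2-TZVP//B3LYP-D3(BJ)/def2-SVP in the gas phase that comes to 53.3 kcal/mol. The blind forecast of 45.0 kcal/mol for the barrier in electronic energy above the minimum at the reactant end of the path at ωB97M-V/def2-TZVP//B3LYP-D3(BJ)/def2-SVP in the gas phase came out 8.3 kcal/mol too low. The balance of the whole step comes to a reaction energy in electronic energy between the minima at the two ends of the path at ωB97M-V/def2-TZVP//B3LYP-D3(BJ)/def2-SVP in the gas phase that comes to 8.2 kcal/mol. The forecast of a mild gain does not hold at this level, where the step is uphill in electronic energy.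

The geometry is the next question. The breaking carbon-oxygen bond spans C7-O9 at 1.35 Å at the reactant end of the path and C7-O9 at 1.75 Å at the transition state. The forecast of 2.05 Å for C7-O9 came out 0.30 Å too long. For the new bond the calculation sets N6-C7 at 1.39 Å at the product end of the path beside N6-C7 at 1.67 Å at the transition state. The forecast of 2.00 Å for N6-C7 came out 0.33 Å too long. The other breaking bond shows C3-N6 at 1.42 Å at the reactant end of the path and C3-N6 at 1.52 Å at the transition state.

Lengths alone leave open how far each bond has come, and that needs a scale: bond orders are Wiberg bond orders in the IAO basis and charges are IAO charges, at B3LYP-D3(BJ)/def2-SVP. On the way to the carbonyl, the saddle structure has C3-O9 with a bond order of 1.10 at the transition state. The two heteroatoms carry charges as well, with O9 with a charge of -0.35 e at the reactant end of the path beside O9 with a charge of -0.54 e at the transition state. For the nitrogen the values are N6 with a charge of -0.23 e at the reactant end of the path and N6 with a charge of -0.02 e at the transition state. In the motion across the saddle, of the stretching of the three forming and breaking bonds in the imaginary mode, C7-O9 makes up 60%. The bond order of C3-N6 at the transition state, 0.88, is larger than that of C7-O9, 0.52. N6-C7 has covered 60% of the way to its product bond order at the transition state, and C7-O9 has covered 52% of the way to its product bond order. C3-N6 has covered 19% of the way to its product bond order. Along the path C7-O9 changes before C3-N6. On average the three forming and breaking bonds stand at 44% of their change in bond order at the transition state, with a synchronicity of 0.72 at the transition state. The blind forecast that the transition state would be central holds: this is a central transition state.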